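The bonds that have to be made and broken carry their atom labels in the reaction as drawn: `CCOC[C:9](COCC)=[O+:3][O-:8].[NH3:6]>>CCOC[C:9](COCC)([O:3][OH:8])[NH2:6]`. The step drawn here, read from left to right, is an addition of an N-H bond across a carbonyl oxide. C9-N6 and O8-H6 are the two new bonds of the product side, and N6-H6 is the one bond that is gone. The left side holds two molecules. One is the carbonyl oxide, with a chain of three atoms, C9, O3 and O8: C9 is drawn with a double bond to O3, O3 carries a formal positive charge, and O8, at the end of the chain, carries a formal negative charge. C9 bears two ethoxymethyl groups and no hydrogen. The other molecule is ammonia, whose nitrogen N6 carries H6 and two further hydrogens and has no formal charge. The right side holds one neutral molecule. In it, C9-O3 drops to a single bond, and the formal charges on O3 and O8 are gone. H6, drawn on N6 in ammonia, stands on O8 in the product, and the chain from O3 through O8 to H6 is a hydroperoxide group. N6 is now an amino group on C9 and keeps its two other hydrogens. C9 has three bonded neighbours on the left side and four on the right. The two reaction energies told here are taken between the separate, relaxed molecules of the two sides, as the product side's energy less the reactant side's; the class is one in which two molecules become one; the level is B3LYP-D3(BJ)/def2-SVP in the gas phase, for geometries and harmonic frequencies too; ideal gases, 1 atm for each species, 298.15 K: so the free energies are defined; the entropy term is the step's change of entropy times minus the temperature, and entropy that is lost gives that term a plus sign. The correction of this step is +16.2 kcal/mol: its reaction energy is -50.7 kcal/mol in electronic energy and -34.5 kcal/mol in free energy. The entropy term, taken alone, is +12.4 kcal/mol: joining two molecules into one turns translation and rotation into vibration; what is left of the correction, +3.8 kcal/mol, is zero-point energy and thermal enthalpy. Over all 30,148 computed steps in which two molecules become one, whatever their class, none larger than 28 non-hydrogen atoms, the middle one of the corrections is +18.1 kcal/mol; four in five stay between +16.0 kcal/mol and +19.8 kcal/mol; where no class is known, the rule by the count of molecules serves: add 18.1 kcal/mol to the electronic reaction energy and keep a margin of 2.1 kcal/mol. That count is mostly of cycloadditions, though, and a whole class of any kind can lie outside its margin, often at about 15 kcal/mol. Taken by itself, this class has 41 counted steps with a median correction of +15.8 kcal/mol, and +13.9 kcal/mol to +17.2 kcal/mol holds four in five; this step lies inside that range. On a further step of the class the estimate of the reaction energy in free energy is its electronic reaction energy plus 15.8 kcal/mol, with a margin of 1.9 kcal/mol, the greatest distance from the median inside that range; at least four in five of the counted steps lie within it; the two margins come from how far the corrections scatter; the error of the level itself is in neither. For this step the count of molecules alone leads to -32.6 kcal/mol, the calculation to -34.5 kcal/mol: a gap of 1.9 kcal/mol, inside the count's margin of 2.1 kcal/mol. The class's rule on this step: -50.7 kcal/mol plus 15.8 kcal/mol gives -34.9 kcal/mol, which lies 0.4 kcal/mol from the computed -34.5 kcal/mol, inside the class's margin of 1.9 kcal/mol; the nearer estimate is the class's.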